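`COC(=O)[C:1]1=[CH:8][CH:3]=[CH:9][CH2:6][S:7]1>>COC(=O)[C:1](/[CH:8]=[CH:3]\[CH:9]=[CH2:6])=[S:7]`

`CC(=O)c1ccc([C:1]2=[CH:8][CH:3]=[CH:9][CH2:6][S:7]2)cc1>>CC(=O)c1ccc([C:1](/[CH:8]=[CH:3]\[CH:9]=[CH2:6])=[S:7])cc1`

One class holds both reactions shown: taken from left to right as drawn, either one is a six-electron ring opening of a 2H-thiopyran, in which the bond from sulfur to the saturated ring carbon breaks, to an open-chain thiocarbonyl compound with a cis middle double bond.

What stays the same in the methoxycarbonyl member and the 4-acetylphenyl member is the six-membered ring on the left-hand side: S7 is bonded to C1 and to the methylene carbon C6, and the ring runs on from C6 through C9, C3 and C8 back to C1. On the right-hand side of each reaction stands an open chain of five carbons, C1, C8, C3, C9 and C6, with S7 held by C1 alone at one end and C6 as a terminal methylene at the other.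

The changes between the two sides are the same in both members. S7-C6 breaks, and no new link between atoms appears. Three bonds drawn single on the left-hand side are drawn double on the right-hand side: S7-C1, C6-C9 and C3-C8. C8-C1 and C9-C3 are drawn double on the left-hand side and single on the right-hand side.

One group differs, and it sits on C1 on both sides, an atom whose bonds change. In the methoxycarbonyl member, C1 carries the ester group through its carbonyl carbon, with the methoxy oxygen one atom beyond that. In the 4-acetylphenyl member, C1 carries a benzene ring through one ring carbon, and the acetyl group stands para to that carbon, several atoms away from C1.

The four reaction energies are electronic energies, computed at B3LYP-D3(BJ)/def2-SVP; structures are not part of the comparison: reactants and products are the gas-phase ones in both media; which member has the lower, that is the more negative, reaction energy is said only for differences above 1.0 kcal/mol; either member's reaction energy is a difference between the reactant and the product, each at its lowest located minimum: right-hand side less left-hand side.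

The methoxycarbonyl member's reaction energy in the gas phase amounts to 19.2 kcal/mol, the 4-acetylphenyl member's to 16.1 kcal/mol; the 4-acetylphenyl member's reaction energy is the lower of the two, by 3.1 kcal/mol.

The methoxycarbonyl member has a reaction energy of 19.3 kcal/mol in a conductor-like polarizable continuum model of acetonitrile, the 4-acetylphenyl member one of 15.5 kcal/mol; the difference comes to 3.8 kcal/mol, and the lower value belongs to the 4-acetylphenyl member.

The difference, the 4-acetylphenyl member's reaction energy less the methoxycarbonyl member's, is itself a reaction energy: that of a formal exchange, the 4-acetylphenyl member's reaction run forwards and the methoxycarbonyl member's run backwards.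

On going from the gas phase to the conductor-like model of acetonitrile the reaction energy of the methoxycarbonyl member shifts by +0.1 kcal/mol, the one of the 4-acetylphenyl member by -0.6 kcal/mol; the difference reads -3.1 kcal/mol in the gas phase and -3.8 kcal/mol in the conductor-like model of acetonitrile and so changes by 0.7 kcal/mol.

For 222 pairs from 205 reactions of the class, the median shift of a reaction energy is 1.5 kcal/mol in size, the median change of a difference 0.6 kcal/mol; eight in ten differences change by 1.3 kcal/mol or less; 181 pairs can be ranked in the gas phase, and in the conductor-like model of acetonitrile the ranking is unchanged in 173, reversed in none and lost, as too close, in 8; this pair was itself counted.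

If a further pair from the class is to be judged, the difference in the gas phase serves as the estimate in the conductor-like model of acetonitrile, to within 1.3 kcal/mol eight times out of ten; the lower member stays the lower in 173 of 181 pairs that can be ranked; for a single reaction energy the median shift is 1.5 kcal/mol, two times the difference's 0.6 kcal/mol or more; the 1.3 kcal/mol reflects how the differences scatter, not how accurate the continuum model is.

Carried over unchanged, this pair's difference would be off by 0.7 kcal/mol, within the 1.3 kcal/mol allowed; the ranking is the same both times: the 4-acetylphenyl member lies lower in the gas phase and in the conductor-like model of acetonitrile.

How often such an estimate holds was counted on some computed cases of the class; for further cases it may hold less often.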